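`C[C:8](C)=[S+:3][O-:4].O=C/[CH:7]=[CH:6]/C(F)(F)F`

The ring of atoms in which the bonds change has five members, C8, S3, O4, C7 and C6, and it is assembled from the two molecules on the left of this reaction: `C[C:8](C)=[S+:3][O-:4].O=C/[CH:7]=[CH:6]/C(F)(F)F>>C[C:8]1(C)[S:3][O:4][C@H:7](C=O)[C@H:6]1C(F)(F)F`. As drawn, from left to right, this step is a 1,3-dipolar cycloaddition of a sulfine (a thiocarbonyl oxide) to an alkene.

On the left stand two separate molecules. In the sulfine, C8 is double-bonded to S3, S3 bears a formal positive charge, and O4, singly bonded to S3, bears a formal negative charge. Two methyl groups sit on C8. The alkene has its double bond between C6 and C7, with a formyl group on C7 and a trifluoromethyl group on C6, drawn trans across that bond. Each of these two alkene carbons also carries one hydrogen.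

The right side holds a single uncharged molecule, a saturated five-membered ring of three carbons, one sulfur and one oxygen. Two bonds are new there. C8-C6 joins the sulfine's carbon to the alkene carbon with the trifluoromethyl group, and O4-C7 joins the sulfine's oxygen to the alkene carbon with the formyl group. C8-S3 drops to a single bond, and C6-C7 drops to a single bond. The formal charges on S3 and O4 are gone. C7 and C6 are stereocentres in the product, each with its configuration as drawn.

Everything here is at B3LYP-D3(BJ)/def2-SVP in the gas phase, the geometries and harmonic frequencies too; in this class two molecules become one; for both reaction energies the reactant side's energy is taken off the product side's: a difference between the separate, relaxed molecules of the two sides. This step has an electronic reaction energy of -38.7 kcal/mol; with zero-point energy it stands at -34.2 kcal/mol: a correction of +4.5 kcal/mol. Zero-point energy is what vibrations hold even at absolute zero; two molecules end as one, so free motion has turned into further vibrations, and the product side holds more zero-point energy. Leaving the class aside and counting all 22,029 computed steps in which two molecules become one, none larger than 28 non-hydrogen atoms, the middle one of the corrections is +4.5 kcal/mol; four in five stay between +3.4 kcal/mol and +5.6 kcal/mol; for a similar step of a class not counted here: add 4.5 kcal/mol to its electronic reaction energy; margin 1.1 kcal/mol. That margin comes from the classes counted, most of them cycloadditions, and holds less often outside them. For the 512 steps counted in this class alone the correction has a median of +4.7 kcal/mol and spans +4.3 kcal/mol to +5.1 kcal/mol in four cases of five; the step told here stands inside that range. The finer rule puts the reaction energy with zero-point energy of a further step of the class at its electronic reaction energy plus 4.7 kcal/mol, margin 0.4 kcal/mol, that range's farthest reach from its median; a margin here is on the correction alone, not on the reaction energy's own accuracy. For this step the coarser estimate, -34.2 kcal/mol, meets the computed value to the tenth. The class's rule on this step: -38.7 kcal/mol plus 4.7 kcal/mol gives -34.0 kcal/mol, 0.2 kcal/mol from the computed -34.2 kcal/mol, inside the class's margin of 0.4 kcal/mol; on this step the rule by the count of molecules is the closer of the two. The def2-SVP basis is too small for the bonds of oxidised sulfur. This step's electronic reaction energy is better taken from ωB97M-V/def2-TZVP, which on the same geometries gives -31.4 kcal/mol.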